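Question: how does `C[C@H:5]1[NH:7][CH2:6][C:3]1=O` lose a hydrogen molecule across its ring, where does the transition state lie, and how high is the barrier?

The reactant is a ring of four atoms: C5, C3, C6 and N7. C5 carries a methyl group and the hydrogen H5, and it is bonded to both N7 and the carbonyl carbon C3. C6 is a methylene carbon that carries H6, and it too is bonded to both N7 and C3. The two carbons that give up hydrogen are therefore opposite corners of the ring, with no bond between them. In the labelled reaction `C[C@@H:5]1[C:3](=O)[CH2:6][NH:7]1>>C[C+:5]1[C:3]([O-])=[CH:6][NH:7]1.[H][H]` three bonds change as drawn. C5-H5 breaks. C6-H6 breaks. H5-H6 forms, and the hydrogen molecule leaves. The ring product is drawn with a positive formal charge on C5 and a negative formal charge on the oxygen at C3. The reacting atoms H5, C5, C3, C6 and H6 close a ring of five atoms in the transition state.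

What would one expect from these structures alone? The forecaster reasoned that H5 would leave as a hydride, since the lone pair of the neighbouring nitrogen and the methyl group should support a cation at C5. It reasoned that H6 would leave as a proton, with the carbonyl oxygen expected to take up the negative charge. The forecaster argued that a product with separated charges should be costly to make without a solvent, so that the barrier should be very high. The forecaster pictured the two hydrogens in unlike roles, so that C5-H5 should stretch before H5-H6 begins to form. It expected H6 to be pulled off C6 only after that, which would give a path in two stages over one barrier. The forecaster concluded that so costly a step should have a late transition state, with the hydrogen pair expected to be largely assembled there.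

Now the path itself, from the reactant end. For the conventions, barriers are counted from the minimum at the reactant end of the path; unless something else is named they are given in electronic energy, in the gas phase, at B3LYP-D3(BJ)/def2-SVP; in addition, the charges are IAO charges and the bond orders are of Wiberg's kind, in the IAO basis.

The thing to look at on the climb is the pair of carbon-hydrogen bonds set against the distance between the two hydrogens. In the calculation, 27% into the stretch of the path in which the bonds change, the electronic energy at B3LYP-D3(BJ)/def2-SVP in the gas phase stands at 68.9 kcal/mol above the minimum at the reactant end of the path; H5-H6 is 1.23 Å long (bond order 0.20), C5-H5 is 1.45 Å long (0.64), C6-H6 is 1.49 Å long (0.62).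

How do the three bonds share the path? C6-H6 reaches half of its change at 37% of the stretch of the path in which the bonds change, and C5-H5 reaches half of its change at 38% of that stretch. For the new bond, H5-H6 reaches half of its change at 44% of that stretch. On the sequence: the blind forecast that C5-H5 would change before H5-H6 along the path has the numbers leaning in its favour: they put C5-H5 ahead, though not by enough on every measure for a firm call. On the number of stages: the forecast that the path would run in two stages does not hold: the path has a single stage.

Where is the top? The calculation finds that the transition state lies at 55% of the stretch of the path in which the bonds change, and there C6-H6 and C5-H5 are about equally far along at the transition state. On its position: the blind forecast that the transition state would be late holds: judged by how far the bond changes have come, the transition state is late.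

Beyond the top, the question is what remains of the contact between the hydrogen pair and the two carbons. In the calculation, 74% into the stretch of the path in which the bonds change, the electronic energy at B3LYP-D3(BJ)/def2-SVP in the gas phase stands at 80.9 kcal/mol above the minimum at the reactant end of the path; H5-H6 is 0.81 Å long (bond order 0.82), C5-H5 is 2.03 Å long (0.12), C6-H6 is 2.05 Å long (0.12).

How high is the top? The calculation gives a barrier of 82.2 kcal/mol in electronic energy above the minimum at the reactant end of the path at B3LYP-D3(BJ)/def2-SVP in the gas phase. On the same geometries the second method gives a barrier of 89.2 kcal/mol in electronic energy above the minimum at the reactant end of the path at ωB97M-V/def2-TZVP//B3LYP-D3(BJ)/def2-SVP in the gas phase. On the height: the blind forecast of 105.0 kcal/mol for the barrier in electronic energy above the minimum at the reactant end of the path at B3LYP-D3(BJ)/def2-SVP in the gas phase came out 22.8 kcal/mol too high.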